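A: How high is the barrier of this step, and how much does the number depend on the level of theory?

B: Take the bonds that have to be made and broken, in the step as drawn: `CC(=O)OC[C:5]#[N+:3][CH-:4]/[C:7](C)=[N:6]/C1CC1>>CC(=O)OC[c:5]1[n:3][cH:4][c:7](C)[n:6]1C1CC1`. C5-N6 is the new bond, and it closes the ring. None of the drawn links between atoms is lost outright, yet several bonds change their drawn order. C7-N6 drops to a single bond, and C4-C7 rises to a double bond. C5-N3 is a triple bond in the reactant and a ring bond in the product. The product carries a five-membered ring. As drawn, from left to right, this step is a ring closure of a C-imidoyl nitrile ylide to an imidazole.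

The saddle point and the minima on both sides were optimised at B3LYP-D3(BJ)/def2-SVP, and each other level is a single point on those structures. How high does the saddle point stand? What does each of the other levels give, and how far does each stand from the geometry's own level?

Energies are given in electronic energy at B3LYP-D3(BJ)/def2-SVP in the gas phase and a barrier is counted from the reactant at its lowest located minimum, unless something else is named. The geometry's own level has a barrier that comes to 2.9 kcal/mol in electronic energy above the reactant at its lowest located minimum at B3LYP-D3(BJ)/def2-SVP in the gas phase. With one other basis set, the calculation arrives at a barrier that comes to 3.2 kcal/mol in electronic energy above the reactant at its lowest located minimum at B3LYP-D3(BJ)/6-31G(d)//B3LYP-D3(BJ)/def2-SVP in the gas phase. A further basis set brings a barrier that comes to 4.1 kcal/mol in electronic energy above the reactant at its lowest located minimum at B3LYP-D3(BJ)/def2-TZVP//B3LYP-D3(BJ)/def2-SVP in the gas phase. Now the names of the functionals change, and the next single point has a barrier that comes to 3.0 kcal/mol in electronic energy above the reactant at its lowest located minimum at PBE0-D3(BJ)/def2-SVP//B3LYP-D3(BJ)/def2-SVP in the gas phase. Another one comes out with a barrier that comes to 4.9 kcal/mol in electronic energy above the reactant at its lowest located minimum at M06-2X/6-31G(d)//B3LYP-D3(BJ)/def2-SVP in the gas phase. The last of the series has a barrier that comes to 3.0 kcal/mol in electronic energy above the reactant at its lowest located minimum at ωB97M-V/def2-TZVP//B3LYP-D3(BJ)/def2-SVP in the gas phase.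

Now the reaction energies, in the same order. The geometry's own level gives a -55.9 kcal/mol reaction energy in electronic energy between the reactant and the product, each at its lowest located minimum at B3LYP-D3(BJ)/def2-SVP in the gas phase. Next stands a -55.5 kcal/mol reaction energy in electronic energy between the reactant and the product, each at its lowest located minimum at B3LYP-D3(BJ)/6-31G(d)//B3LYP-D3(BJ)/def2-SVP in the gas phase. The following single point brings a -52.3 kcal/mol reaction energy in electronic energy between the reactant and the product, each at its lowest located minimum at B3LYP-D3(BJ)/def2-TZVP//B3LYP-D3(BJ)/def2-SVP in the gas phase. Then comes a -63.0 kcal/mol reaction energy in electronic energy between the reactant and the product, each at its lowest located minimum at PBE0-D3(BJ)/def2-SVP//B3LYP-D3(BJ)/def2-SVP in the gas phase. The series continues with a -63.4 kcal/mol reaction energy in electronic energy between the reactant and the product, each at its lowest located minimum at M06-2X/6-31G(d)//B3LYP-D3(BJ)/def2-SVP in the gas phase. It closes on a -62.3 kcal/mol reaction energy in electronic energy between the reactant and the product, each at its lowest located minimum at ωB97M-V/def2-TZVP//B3LYP-D3(BJ)/def2-SVP in the gas phase.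

That leaves the shifts of the barrier, level by level. Beginning again with the basis sets, set against B3LYP-D3(BJ)/def2-SVP, B3LYP-D3(BJ)/6-31G(d)//B3LYP-D3(BJ)/def2-SVP moves the barrier, counted from the reactant at its lowest located minimum, by 0.3 kcal/mol: the two values count as about the same; both barriers are in electronic energy in the gas phase. Next in line, set against B3LYP-D3(BJ)/def2-SVP, B3LYP-D3(BJ)/def2-TZVP//B3LYP-D3(BJ)/def2-SVP raises the barrier, counted from the reactant at its lowest located minimum, by 1.2 kcal/mol; both barriers are in electronic energy in the gas phase. Moving on to the other names, set against B3LYP-D3(BJ)/def2-SVP, PBE0-D3(BJ)/def2-SVP//B3LYP-D3(BJ)/def2-SVP moves the barrier, counted from the reactant at its lowest located minimum, by 0.1 kcal/mol: the two values count as about the same; both barriers are in electronic energy in the gas phase. Then, set against B3LYP-D3(BJ)/def2-SVP, M06-2X/6-31G(d)//B3LYP-D3(BJ)/def2-SVP raises the barrier, counted from the reactant at its lowest located minimum, by 2.0 kcal/mol; both barriers are in electronic energy in the gas phase. Finally, set against B3LYP-D3(BJ)/def2-SVP, ωB97M-V/def2-TZVP//B3LYP-D3(BJ)/def2-SVP moves the barrier, counted from the reactant at its lowest located minimum, by 0.1 kcal/mol: the two values count as about the same; both barriers are in electronic energy in the gas phase.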